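Which groups sit on the reacting atoms, as drawn? The reaction is `Clc1ccc([C:2]#[N+:7][S-:9])cc1.CC[C:8]#[CH:4]>>CC[c:8]1[s:9][n:7][c:2](-c2ccc(Cl)cc2)[cH:4]1`.

As drawn, from left to right, this step is a 1,3-dipolar cycloaddition of a nitrile sulfide to an alkyne.

What does the nitrile sulfide carry? Its carbon, C2, bears a phenyl ring with a chlorine para to the point of attachment. From C2 the chain runs through N7 to S9. C2 and N7 share a triple bond, and N7 bears a formal positive charge. S9 stands at the end of the chain, with a formal negative charge and no substituent.

What does the alkyne carry? Its triple bond joins C4 and C8. C4 is the terminal carbon and bears one hydrogen. C8 is the internal carbon and bears an ethyl group, so the two ends of this triple bond differ as drawn.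

Which atoms of the two molecules meet? Two bonds form, and each joins one molecule to the other. C2-C4 forms between the carbon with the aryl group and the terminal carbon of the alkyne. S9-C8 forms between the sulfur end of the chain and the carbon with the ethyl group.

What becomes of the two triple bonds? C2-N7 and C4-C8 are each drawn triple on the left and stand as ring bonds on the right. Neither stays triple, and neither breaks. The nitrogen-sulfur bond stays in place.

What is new in the product? It holds one new five-membered ring, built from sulfur, nitrogen and three carbons, and it carries no formal charges. The one ring hydrogen stands on C4, between the carbon with the chlorophenyl group and the carbon with the ethyl group.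

Both barriers count from the separated molecules, at B3LYP-D3(BJ)/def2-SVP, with geometries and harmonic frequencies of that level, as ideal gases at 298.15 K and 1 atm each; in this class two molecules meet at the saddle point. A Gibbs free energy of activation adds to the electronic barrier the changes in zero-point energy, thermal enthalpy and, times minus the temperature, entropy. 7.2 kcal/mol in electronic energy, 19.2 kcal/mol in free energy: a correction of +12.0 kcal/mol. By itself the entropy term is +11.7 kcal/mol: two molecules that moved freely are one unit at the saddle point, and that motion is now vibration. 337 reactions counted for the class: a median correction of +12.0 kcal/mol, four in five between +10.6 kcal/mol and +13.8 kcal/mol; here it lies inside that range. A margin of 1.8 kcal/mol around the electronic barrier plus 12.0 kcal/mol took in at least four in five of these reactions: keep it for a further reaction. For this reaction the sum is 19.2 kcal/mol, the computed barrier 19.2 kcal/mol: a gap of 0.0 kcal/mol, inside the margin.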